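`N#C[C:8](C#N)=[CH:7][CH2:5][N:6]=[N+:1]=[N-:9]`

Two cyano groups sit on C8 in the reaction as drawn, `N#C[C:8](C#N)=[CH:7][CH2:5][N:6]=[N+:1]=[N-:9]>>N#C[C:8](C#N)([CH:7]=[CH2:5])[N:9]=[N+:1]=[N-:6]`. The methoxymethyl member, `COC[C:8](COC)=[CH:7][CH2:5][N:6]=[N+:1]=[N-:9]>>COC[C:8](COC)([CH:7]=[CH2:5])[N:9]=[N+:1]=[N-:6]`, carries two methoxymethyl groups on that same atom, and nothing else differs. In both, C7 bears one hydrogen and C5 bears two. The three nitrogens N6, N1 and N9 form a chain, attached through N6 to C5 at the start and through N9 to C8 at the end. N9-C8 forms, N6-C5 breaks, C5-C7 rises to a double bond and C7-C8 drops to a single bond. The varied groups therefore stand directly on an atom that gains a bond, while C5, which loses one, lies beyond C7.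

What does exchanging these groups do to the barrier? Does the new bond at C8 have a different length at the transition state? Does the old bond at C5, which carries neither group, respond as well? How evenly do the two bonds change, and where does the step end?

Energies need a convention: barriers are counted from the reactant at its lowest located minimum; unless something else is named they are given in electronic energy, in the gas phase, at ωB97M-V/def2-TZVP//B3LYP-D3(BJ)/def2-SVP. In the calculation, from the cyano member to the methoxymethyl member the barrier in electronic energy above the reactant at its lowest located minimum at ωB97M-V/def2-TZVP//B3LYP-D3(BJ)/def2-SVP in the gas phase goes down by 9.1 kcal/mol, from 35.2 kcal/mol to 26.1 kcal/mol.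

The atom that carries the varied groups comes up next, with its new bond to N9. At the saddle point, N9-C8 at the transition state of the cyano member, 2.08 Å, is shorter than that bond at the transition state of the methoxymethyl member, 2.14 Å. The old bond lies at the other end of the chain, and there N6-C5 at the transition state of the cyano member, 2.29 Å, is longer than that bond at the transition state of the methoxymethyl member, 2.13 Å.

Inside each structure, the two bonds can also be set against each other. N6-C5 at the transition state of the cyano member, 2.29 Å, is longer than N9-C8, 2.08 Å. N9-C8 at the transition state of the methoxymethyl member, 2.14 Å, and N6-C5, 2.13 Å, are about the same.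

Progress along the path needs its own measure: the bond orders are of Wiberg's kind, in the IAO basis, at B3LYP-D3(BJ)/def2-SVP. At the transition state of the methoxymethyl member, N9-C8 is less advanced than N6-C5. For the two bonds jointly, the mean share of their change in bond order that the two forming and breaking bonds have made at the transition state of the methoxymethyl member, 49%, is smaller than that at the transition state of the cyano member, 57%. As for how evenly they change, the synchronicity at the transition state of the cyano member, 0.70, and that at the transition state of the methoxymethyl member, 0.71, are about the same. On the position along the path, the transition state is central in both members.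

At the end of the step, the reaction energy in electronic energy between the separate, relaxed molecules of the two sides at ωB97M-V/def2-TZVP//B3LYP-D3(BJ)/def2-SVP in the gas phase for the methoxymethyl member, -1.4 kcal/mol, is lower than that for the cyano member, 11.2 kcal/mol.

Which way does the N9-C8 distance at the transition state go with the barrier in this pair?

In this pair the lower barrier in electronic energy above the reactant at its lowest located minimum at ωB97M-V/def2-TZVP//B3LYP-D3(BJ)/def2-SVP in the gas phase goes with the longer N9-C8 distance at the transition state.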